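In the azide `C=C[N:7]=[N+:6]=[N-:3]`, a vinyl group sits on N7, and N7 is joined to N6, which is joined to N3 at the end of the chain; N6 carries a positive formal charge and N3 a negative one. In the alkyne `CC[C:1]#[C:4]C(=O)OC`, C1 bears an ethyl group and C4 a methyl ester group, with a triple bond between C1 and C4. Each of these two carbons carries one substituent, and neither bears a hydrogen. The product side is `C=C[n:7]1[n:6][n:3][c:1](CC)[c:4]1C(=O)OC`. The step drawn here, read from left to right, is a 1,3-dipolar cycloaddition of an azide to an alkyne. The product is a single molecule built on a five-membered triazole ring of three nitrogens and two carbons. Two bonds are new on the product side: N7-C4 and N3-C1. N7-C4 joins the vinyl-bearing nitrogen to the carbon that bears the ester group, and N3-C1 joins the end nitrogen of the azide to the carbon that bears the ethyl group. The triple bond between C1 and C4 is gone, and C1 and C4 stand next to each other in the ring. The formal charges on N6 and N3 are gone too; the product as drawn carries none. Only the level of the energy changes: the geometries are those of B3LYP-D3(BJ)/def2-SVP; by reaction energy is meant the difference between the separate, relaxed molecules of the two sides; all energies are electronic energies in the gas phase. For this step the calculation gives a reaction energy of -71.5 kcal/mol at M06-2X/def2-TZVP and of -75.2 kcal/mol at ωB97M-V/def2-TZVP; that is a shift of -3.7 kcal/mol. In this class, with 427 steps counted, the shift has its median at -3.5 kcal/mol; -4.5 kcal/mol to -3.1 kcal/mol holds eight of ten; this step, one of those counted, lies inside that span. With a further step of this class in hand, the reaction energy at ωB97M-V/def2-TZVP is estimated as the one at M06-2X/def2-TZVP less 3.5 kcal/mol, allowing 1.0 kcal/mol (how far the span above reaches from its median); the margin is on the shift between the two levels alone, not on how accurate either level is. Worked on this step, -71.5 kcal/mol less 3.5 kcal/mol makes -75.0 kcal/mol; at ωB97M-V/def2-TZVP the calculation gives -75.2 kcal/mol, 0.2 kcal/mol away, inside the margin.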